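Notes to self on the ring closure of `CC(=O)[CH:3]=[N+:5]=[N-:2]` with `CO[C:9](C)=[CH2:6]` to give `CO[C@@:9]1(C)[N:2]=[N:5][C@H:3](C(C)=O)[CH2:6]1`.

Start with what sits where. In the diazo compound, C3 carries one hydrogen and an acetyl group, and it is drawn with a double bond to N5. N5 bears the formal positive charge, and the terminal N2 bears the formal negative charge. In the alkene partner, C6 is a plain methylene end, while C9 carries both a methyl group and a methoxy group. The two ends of the alkene are therefore very differently dressed, and the same goes for the two ends of the diazo unit.

Now the bonds. C3-C6 forms and N2-C9 forms, so the acetyl-bearing carbon goes to the methylene end and the terminal nitrogen goes to the carbon with the methoxy group. C3-N5 drops to a single bond, and C6-C9 drops to a single bond as well. The product is a five-membered ring in which the two nitrogens keep a double bond between them and the formal charges are gone. Both C3 and C9 are stereocentres in the product as drawn. At the transition state the reacting atoms form a ring of five atoms, with the acetyl carbonyl group s-trans to the reacting C3-N5 double bond.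

Questions to carry along the path. How high is the climb? Where on the path does the top lie? Does the path have one stage or an intermediate somewhere? How far has each new bond come at a given point?

Conventions before any number: bond orders are Wiberg bond orders in the IAO basis, and what follows is electronic energy at B3LYP-D3(BJ)/def2-SVP in the gas phase wherever nothing else is named, with each barrier counted from the complex of the two partners.

Begin at the reactant end and look at the two gaps that have to close, carbon to carbon and nitrogen to carbon. In the calculation, 2% into the stretch of the path in which the bonds change, the electronic energy at B3LYP-D3(BJ)/def2-SVP in the gas phase stands at 12.8 kcal/mol above the complex of the two partners; C3-C6 is 2.58 Å long (bond order 0.06), N2-C9 is 2.60 Å long (0.05).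

Next thing to find is the top. According to the computed path, the transition state comes at 35% of the stretch of the path in which the bonds change, and judged by how far the bond changes have come, the transition state is early. The saddle point stands for a 23.1 kcal/mol barrier in electronic energy above the complex of the two partners at B3LYP-D3(BJ)/def2-SVP in the gas phase. A single-point energy on the same geometry yields a 25.8 kcal/mol barrier in electronic energy above the complex of the two partners at ωB97M-V/def2-TZVP//B3LYP-D3(BJ)/def2-SVP in the gas phase.

Is there a stop anywhere between the top and the product? As for the overall form, the path runs in one stage.

For each new bond I want the place where its change reaches the midpoint. For the carbon-carbon bond, C3-C6 is half changed at 43% of the stretch of the path in which the bonds change. For the nitrogen-carbon bond, N2-C9 is half changed at 50% of that stretch.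

Finally go to the product end and check the same two distances again, now as ring bonds, along with the energy relative to the starting complex. Close to the end of the path, 96% into the stretch of the path in which the bonds change, the electronic energy at B3LYP-D3(BJ)/def2-SVP in the gas phase stands at 13.5 kcal/mol below the complex of the two partners; C3-C6 is 1.56 Å long (bond order 0.96), N2-C9 is 1.67 Å long (0.83).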